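Which groups sit on the reacting atoms? The step is drawn as `C1CC([C:3]([O:6][CH2:4][C:8]#[CH:7])=[CH2:9])C1>>C1CC([C:3](=[O:6])[CH2:9][CH:7]=[C:8]=[CH2:4])C1`. On the left, C3 bears a cyclobutyl ring, O6 and the terminal methylene C9 through a double bond. O6 leads on to the methylene C4, and C4 carries the alkyne carbon C8, whose partner C7 is the terminal alkyne carbon.

Which bonds must change? C9-C7 forms and O6-C4 breaks. C3-O6 rises to a double bond, and C9-C3 drops to a single bond. C4-C8 gains double-bond character, and the triple bond C8-C7 drops to a double bond. The reacting atoms form a ring of six atoms at the transition state.

The step drawn here, read from left to right, is a propargyl Claisen-type [3,3]-sigmatropic rearrangement to an allene.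

What height might the structures alone suggest? The forecaster reasoned that the climb would be governed by closing a cyclic transition structure onto a linear alkyne and by partly breaking a fairly strong carbon-oxygen bond. The forecaster expected the alkyne to raise the barrier somewhat because its in-plane pi bond would have to bend to reach C9. The cyclobutyl group was thought to take no part. The barrier should be that of an ordinary thermal aliphatic variant of the reaction.

And how far down should the step go? The forecaster reasoned that a ketone carbonyl should be substantially stronger than the enol ether arrangement. It expected an allene to cost something against an alkyne. It concluded that the net change would be clearly downhill and that it would be smaller than for an alkene analogue.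

How high is the barrier? What follows is electronic energy at ωB97M-V/def2-TZVP on geometries from B3LYP-D3(BJ)/def2-SVP in the gas phase wherever nothing else is named, with each barrier counted from the reactant at its lowest located minimum. The calculation gives a barrier of 32.4 kcal/mol in electronic energy above the reactant at its lowest located minimum at ωB97M-V/def2-TZVP//B3LYP-D3(BJ)/def2-SVP in the gas phase. The blind forecast of 30.0 kcal/mol for the barrier in electronic energy above the reactant at its lowest located minimum at ωB97M-V/def2-TZVP//B3LYP-D3(BJ)/def2-SVP in the gas phase lies 2.4 kcal/mol under the calculated value.

What becomes of that number in other kinds of energy? With the vibrations' zero point included, the saddle point stands at a barrier of 31.1 kcal/mol in electronic energy with zero-point energy above the reactant at its lowest located minimum at ωB97M-V/def2-TZVP//B3LYP-D3(BJ)/def2-SVP in the gas phase. Enthalpy brings a barrier of 30.6 kcal/mol in enthalpy above the reactant at its lowest located minimum at ωB97M-V/def2-TZVP//B3LYP-D3(BJ)/def2-SVP in the gas phase. Free energy brings a barrier of 32.0 kcal/mol in free energy (harmonic, 1 atm) above the reactant at its lowest located minimum at ωB97M-V/def2-TZVP//B3LYP-D3(BJ)/def2-SVP in the gas phase. The other standard state gives a barrier of 32.0 kcal/mol in free energy (harmonic, 1 M) above the reactant at its lowest located minimum at ωB97M-V/def2-TZVP//B3LYP-D3(BJ)/def2-SVP in the gas phase.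

The treatment of low modes after Grimme places each vibration's entropy between that of a harmonic oscillator and that of a free rotor, closer to the rotor the softer the vibration, while zero-point energy and enthalpy stay harmonic. With it, the step has a barrier of 31.9 kcal/mol in free energy (low modes after Grimme, 1 atm) above the reactant at its lowest located minimum at ωB97M-V/def2-TZVP//B3LYP-D3(BJ)/def2-SVP in the gas phase. Its counterpart for the other standard state is a barrier of 31.9 kcal/mol in free energy (low modes after Grimme, 1 M) above the reactant at its lowest located minimum at ωB97M-V/def2-TZVP//B3LYP-D3(BJ)/def2-SVP in the gas phase.

What do other levels give on the same structures? On the geometries optimised at B3LYP-D3(BJ)/def2-SVP, the saddle point's and those of the minima on both sides, the barrier in electronic energy above the reactant at its lowest located minimum in the gas phase comes to 28.3 kcal/mol at B3LYP-D3(BJ)/def2-SVP, 27.9 kcal/mol at B3LYP-D3(BJ)/def2-TZVP, 32.0 kcal/mol at M06-2X/6-311+G(d,p), 28.4 kcal/mol at PBE0-D3(BJ)/def2-SVP and 32.4 kcal/mol at ωB97M-V/def2-TZVP. Taking them one at a time, in electronic energy in the gas phase, the change from B3LYP-D3(BJ)/def2-SVP to B3LYP-D3(BJ)/def2-TZVP//B3LYP-D3(BJ)/def2-SVP moves the barrier, counted from the reactant at its lowest located minimum, by 0.4 kcal/mol, which counts as about the same. Next, in electronic energy in the gas phase, the change from B3LYP-D3(BJ)/def2-SVP to PBE0-D3(BJ)/def2-SVP//B3LYP-D3(BJ)/def2-SVP moves the barrier, counted from the reactant at its lowest located minimum, by 0.1 kcal/mol, which counts as about the same. Finally, in electronic energy in the gas phase, the change from B3LYP-D3(BJ)/def2-SVP to M06-2X/6-311+G(d,p)//B3LYP-D3(BJ)/def2-SVP raises the barrier, counted from the reactant at its lowest located minimum, by 3.7 kcal/mol.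

Where does the step lead? The path ends with a -23.6 kcal/mol reaction energy in electronic energy between the minima at the two ends of the path at ωB97M-V/def2-TZVP//B3LYP-D3(BJ)/def2-SVP in the gas phase. The same path also carries a -25.2 kcal/mol reaction energy in electronic energy between the minima at the two ends of the path at B3LYP-D3(BJ)/def2-SVP in the gas phase. The two sides have a -24.6 kcal/mol reaction energy in electronic energy between the separate, relaxed molecules of the two sides at ωB97M-V/def2-TZVP//B3LYP-D3(BJ)/def2-SVP in the gas phase. The blind forecast of -18.0 kcal/mol for the reaction energy in electronic energy between the separate, relaxed molecules of the two sides at ωB97M-V/def2-TZVP//B3LYP-D3(BJ)/def2-SVP in the gas phase lies 6.6 kcal/mol over the calculated value.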